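Which bonds have to be made and broken in `O=S(=O)(c1ccccc1)[N:2]=[N+:8]=[N-:5].N#C/[CH:6]=[CH:9]/C#N>>N#C[C@@H:6]1[N:2](S(=O)(=O)c2ccccc2)[N:8]=[N:5][C@H:9]1C#N`, and what stands at the reacting atoms on each side?

N2-C6 and N5-C9 have to be made, and they are the two new bonds of the product. Nothing drawn breaks outright: N2-N8 drops to a single bond, and C6-C9 drops to a single bond. As drawn, from left to right, this step is a 1,3-dipolar cycloaddition of an azide to an alkene.

On the left stand two molecules. One is benzenesulfonyl azide, a chain of three nitrogens, N2, N8 and N5, joined by double bonds. N2 is bonded to the sulfur of a sulfonyl group, and that sulfur carries two oxygens and a phenyl ring. N8 is drawn with a formal positive charge, and N5, the end of the chain, with a formal negative charge. The other molecule is fumaronitrile, an alkene of two carbons, C6 and C9. Each of these bears one hydrogen and one cyano group, and the two cyano groups are trans across the double bond.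

On the right stands a single molecule, built on a five-membered ring of C6, N2, N8, N5 and C9, with no formal charges. N2 has three neighbours there: C6, N8 and the sulfur. N8 and N5 are joined by the one double bond of the ring. C6 and C9 are drawn as stereocentres, with the cyano groups trans on the ring.

Electronic energies in the gas phase are used throughout; one set of geometries, optimised at B3LYP-D3(BJ)/def2-SVP, serves both levels; by reaction energy is meant the difference between the separate, relaxed molecules of the two sides. From M06-2X/def2-TZVP to ωB97M-V/def2-TZVP this step's reaction energy goes from -14.3 kcal/mol to -18.5 kcal/mol, a shift of -4.2 kcal/mol. Within the class, over 636 counted steps, the same change of level shifts the reaction energy by -3.4 kcal/mol in the median, by -4.0 kcal/mol to -2.8 kcal/mol in eight of ten; this step, one of those counted, lies under that span. For a further step in this class, the class's rule gives its reaction energy at ωB97M-V/def2-TZVP as the one at M06-2X/def2-TZVP less 3.4 kcal/mol, with a margin of 0.6 kcal/mol, that span's farthest reach from its median; it is the shift's spread that the margin measures: how near either level comes to the true value is another matter. Worked on this step, -14.3 kcal/mol less 3.4 kcal/mol makes -17.7 kcal/mol; the value computed at ωB97M-V/def2-TZVP is -18.5 kcal/mol, 0.8 kcal/mol away, outside the margin.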